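Let us put both molecules on the board and see what sits on the reacting atoms. The first partner is `O=c1o[cH:3][cH:9][cH:8][cH:6]1`, a six-membered ring holding one ring oxygen and one carbonyl carbon. C3 is bonded to the ring oxygen, C6 to the carbonyl carbon, and C9 and C8 lie between them. Each of these four carbons carries one hydrogen. The second partner is `O=C1C[C:1](=[CH2:5])C(=O)O1`, a five-membered anhydride ring with a double bond pointing out of it. C1 is the ring carbon of that double bond, placed between a carbonyl carbon and a ring methylene. C5 is the methylene end outside the ring.

The product is `O=C1C[C@@:1]2(C(=O)O1)[C@H:3]1OC(=O)[C@H:6]([CH:8]=[CH:9]1)[CH2:5]2`. C6-C5 forms and C3-C1 forms, so a new six-membered carbon ring closes. C8-C9 rises to a double bond. C5-C1 drops to a single bond. C1 ends up with four carbon neighbours and is shared by two rings.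

What would one expect from the drawing alone? The forecaster reasoned that the carbonyl next to C1 should help the anhydride partner accept electrons. It thought that the ring oxygen should push electron density toward C3, but this was a mistake: the oxygen's donation makes the far carbon C6, not C3, the nucleophilic end of the diene. The forecaster argued from that mistaken premise that joining C3 to C1, in fact the matched orientation, would leave this polar match partly unused, and it expected the first ring to give up some stabilisation of its own. It expected both points to add to the barrier. On the sequence, the forecaster thought that the contact between the methylene end C5 and C6 would be the easier one, so it guessed that C6-C5 would change before C3-C1. It still expected both bonds to close over one saddle point with no intermediate. The forecaster judged that bond making would be only partly developed there, so it guessed a central transition state.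

Now we walk the path, and we need conventions: unless something else is named, an energy here is an electronic energy at B3LYP-D3(BJ)/def2-SVP in the gas phase, and a barrier is counted from the complex of the two partners; bond orders are Wiberg bond orders in the IAO basis.

We look at the two contacts on the way up: 26% into the stretch of the path in which the bonds change, the electronic energy at B3LYP-D3(BJ)/def2-SVP in the gas phase stands at 17.4 kcal/mol above the complex of the two partners; C6-C5 is 2.33 Å long (bond order 0.19), C3-C1 is 2.57 Å long (0.10).

Where is the top? For the climb the calculation gives a 23.0 kcal/mol barrier in electronic energy above the complex of the two partners at B3LYP-D3(BJ)/def2-SVP in the gas phase. Beside it stands a 25.3 kcal/mol barrier in electronic energy above the complex of the two partners at ωB97M-V/def2-TZVP//B3LYP-D3(BJ)/def2-SVP in the gas phase. On the height, the blind forecast of 21.0 kcal/mol for the barrier in electronic energy above the complex of the two partners at B3LYP-D3(BJ)/def2-SVP in the gas phase came out 2.0 kcal/mol too low, which counts as a hit. On the place of the saddle point, the blind forecast that the transition state would be central holds: judged by how far the bond changes have come, the transition state is central.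

Next we look at the same two contacts on the product side: 73% into the stretch of the path in which the bonds change, the electronic energy at B3LYP-D3(BJ)/def2-SVP in the gas phase stands at 13.4 kcal/mol above the complex of the two partners; C6-C5 is 1.76 Å long (bond order 0.81), C3-C1 is 2.09 Å long (0.59).

How many stages does the path have? Here the blind forecast that the path would run in one stage holds: the path has a single stage.

That leaves the sequence of the two new bonds: the forecast that C6-C5 would change before C3-C1 along the path has the numbers leaning in its favour: they put C6-C5 ahead, though not by enough on every measure for a firm call.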